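`C[n:6]1[n:1][c:2](-c2cccc(Cl)c2)[o:9][c:8]1=O`

A methyl group sits on N6, a phenyl ring bearing chlorine meta to its point of attachment sits on C2, and C8 carries an exocyclic carbonyl oxygen, in the reaction as drawn: `C[n:6]1[n:1][c:2](-c2cccc(Cl)c2)[o:9][c:8]1=O>>C[N-:6][N+:1]#[C:2]c1cccc(Cl)c1.O=[C:8]=[O:9]`. As drawn, from left to right, this step is a loss of carbon dioxide from a 1,3,4-oxadiazol-2(3H)-one to a nitrile imine. The reactant is a neutral five-membered ring closed through N6, N1, C2, O9 and C8, in which N1 and C2 share a double bond and O9 bridges C2 and C8. One product is the nitrile imine, an open chain of N6, N1 and C2 in which N6 bears a formal negative charge and N1 a formal positive charge; these two charges cancel, leaving the molecule neutral overall. The other product is carbon dioxide, made up of C8, O9 and the carbonyl oxygen. Two bonds of the ring break: C2-O9 and N6-C8. No bond joins a pair of atoms that were apart in the reactant. C2-N1 rises to a triple bond, and C8-O9 rises to a double bond. On the product side, C2 has two neighbours, N1 and a carbon of the aryl ring, and N6 has two neighbours, N1 and the methyl carbon.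

Reaction energies are differences between the separate, relaxed molecules of the two sides; the energies are electronic, in the gas phase; the geometries come from B3LYP-D3(BJ)/def2-SVP and stay the same at both levels. The reaction energy of this step is 45.5 kcal/mol at B3LYP/def2-SVP, 49.8 kcal/mol at B3LYP-D3(BJ)/def2-SVP; that is a shift of +4.3 kcal/mol. Within the class, over 111 counted steps, the median shift is +4.6 kcal/mol, with eight of ten between +3.9 kcal/mol and +5.1 kcal/mol; among those counted, this step lies inside that span. For a further step of this class, add 4.6 kcal/mol to its reaction energy at B3LYP/def2-SVP to estimate the one at B3LYP-D3(BJ)/def2-SVP; the margin is 0.7 kcal/mol (how far the span above reaches from its median); such a margin covers the move from one level to the other and says nothing of the error left at the second. This step by the rule: 45.5 kcal/mol plus 4.6 kcal/mol comes to 50.1 kcal/mol; the calculation at B3LYP-D3(BJ)/def2-SVP has 49.8 kcal/mol; the difference, 0.3 kcal/mol, is inside the margin.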